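What could the forecaster see, and what not? It had the structures, the bonds that change, the level, the medium and the question asked. It had no number of the calculation.

The reaction as drawn is `CC(=O)/[CH:9]=[N+:1](\C)[CH2-:6].C[CH:4]=[CH2:7]>>CC(=O)[C@@H:9]1[N:1](C)[CH2:6][CH2:7][C@H:4]1C`. The step drawn here, read from left to right, is a 1,3-dipolar cycloaddition of an azomethine ylide to an alkene. Partner A is `[CH2-:6]/[N+:1](C)=[CH:9]/C(C)=O`, which bears N1, C6 and C9, and partner B is `[CH2:7]=[CH:4]C`, which bears C4 and C7.

What do the drawn structures hold? C9 carries the acetyl group, and C6 is a methylene end. On the alkene, C4 carries the methyl group and C7 is a methylene end. Two bonds form, C9-C4 and C6-C7. The product is a ring of five atoms.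

How would the two ends of the ylide behave? The forecaster reasoned that C6 would be the nucleophilic end, since it pictured the negative charge concentrated there, but it was probably mistaken: the enolate-like C9 is the likelier nucleophilic end. It expected the acetyl group on C9 to pull charge away from that end. The forecaster concluded that C6-C7 would be fairly well developed at the transition state, and that C9-C4 would stay long.

How high should the barrier be? The forecaster thought that propene would offer no strong orbital match to lower it. It reasoned that the acetyl group would also temper the ylide. Both points were expected to shape the figure it named.

What look should the saddle point have? The forecaster expected an early transition state, with both forming bonds still long.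

Now the height of the climb in the calculation. On the energies, the level is PBE0-D3(BJ)/def2-TZVP//B3LYP-D3(BJ)/def2-SVP in the gas phase, the energies are given in electronic energy and a barrier is counted from the complex of the two partners, unless something else is named. Keeping the structures of the saddle point and of the minima on both sides as B3LYP-D3(BJ)/def2-SVP gave them, the barrier in electronic energy above the complex of the two partners in the gas phase is 6.4 kcal/mol at B3LYP-D3(BJ)/def2-SVP, 8.3 kcal/mol at M06-2X/6-311+G(d,p), 9.1 kcal/mol at ωB97M-V/def2-TZVP, 7.9 kcal/mol at ωB97X-D/def2-SVP and 6.1 kcal/mol at PBE0-D3(BJ)/def2-TZVP. The blind forecast of 14.0 kcal/mol for the barrier in electronic energy above the complex of the two partners at PBE0-D3(BJ)/def2-TZVP//B3LYP-D3(BJ)/def2-SVP in the gas phase turned out 7.9 kcal/mol too high. The step as a whole comes with a reaction energy of -46.1 kcal/mol at PBE0-D3(BJ)/def2-TZVP//B3LYP-D3(BJ)/def2-SVP in the gas phase, in electronic energy, between the minima at the two ends of the path.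

What does reaching the saddle point cost? The cost on one side is 9.5 kcal/mol of electronic energy to distort partner A into its transition-state shape at B3LYP-D3(BJ)/def2-SVP in the gas phase. On the other side stands 6.2 kcal/mol of electronic energy to distort partner B into its transition-state shape at B3LYP-D3(BJ)/def2-SVP in the gas phase. Against these costs comes an electronic interaction energy of -14.9 kcal/mol between the two distorted partners at the transition state at B3LYP-D3(BJ)/def2-SVP in the gas phase.

What kind of saddle point is this? The path has a single stage, through an exo transition state with the acetyl carbonyl group s-cis to the reacting C9-N1 double bond and with a single imaginary frequency of 357i cm-1.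

How long are the forming bonds there? The optimised structure has C9-C4 at 2.53 Å at the transition state. The forecast of 2.50 Å for C9-C4 turned out 0.03 Å too short, which counts as a hit. The same structure also has C6-C7 at 2.23 Å. The forecast of 2.20 Å for C6-C7 turned out 0.03 Å too short, which counts as a hit.

How far have the bonds come at that point? The charges are IAO charges and the bond orders are of Wiberg's kind, in the IAO basis, at B3LYP-D3(BJ)/def2-SVP. The product end of the path has C9-C4 at 1.58 Å at the product end of the path and C6-C7 at 1.55 Å. At the saddle point the new bonds carry C9-C4 with a bond order of 0.23 at the transition state and C6-C7 with a bond order of 0.35. The partners' own bonds show C4-C7 with a bond order of 1.60 and C6-N1 with a bond order of 1.36. C9-C4 stands at 24% of its change in bond order, and C6-C7 stands at 35% of its change in bond order. The two forming bonds have made 29% of their change in bond order on average. The blind forecast that the transition state would be early holds: this is an early transition state.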